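`CC(C)(C)[S-:7].[CH3:9][F:1]`

Two bonds are at stake, and a sceptic starts by naming them: S7-C9 has to form, and C9-F1 has to break. The whole reaction is `CC(C)(C)[S-:7].[CH3:9][F:1]>>CC(C)(C)[S:7][CH3:9].[F-:1]`. The sulfur atom S7 of `CC(C)(C)[S-]` carries the formal negative charge and is bonded to a quaternary carbon that bears three methyl groups. The carbon C9 of `[CH3:9][F:1]` holds three hydrogens and the fluorine F1. On the product side stand the thioether `CSC(C)(C)C` and the free fluoride `[F-]`, so the formal charge that began on sulfur ends on fluorine.

The drawing says what changes and is silent on everything else. How many stages does the path have? Where on it does the transition state lie? How long are the two changing bonds at a given point, and what does the energy do there? How high is the barrier?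

Before any bond can be judged, the yardstick has to be known: the bond orders are of Wiberg's kind, in the IAO basis. The same holds for the energies, where the level is B3LYP-D3(BJ)/ma-def2-SVP (with p functions on hydrogen) in a conductor-like polarizable continuum model of acetonitrile and the energies are given in electronic energy, unless something else is named; a barrier is counted from the complex of the two partners; the geometries were optimised in that medium too.

The number of stages comes ahead of the rest, because it decides how many saddle points there are to look for. In the calculation, the path runs in one stage.

Now to the reactant end. What has to be known there is the distance between sulfur and the methyl carbon, and the state of the bond to fluorine. The computed path shows that at 5% of the stretch of the path in which the bonds change the electronic energy at B3LYP-D3(BJ)/ma-def2-SVP (with p functions on hydrogen) in a conductor-like polarizable continuum model of acetonitrile is 4.3 kcal/mol above the complex of the two partners, with S7-C9 at 2.97 Å (bond order 0.06), C9-F1 at 1.42 Å (0.81).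

The next thing to settle is the position of the top. On this path the transition state comes at 51% of the stretch of the path in which the bonds change. A position along the path is one measure; the state of the bonds is another, and judged by how far the bond changes have come, the transition state is central.

How is each bond doing around that region? For the bond to sulfur, S7-C9 is half changed at 54% of the stretch of the path in which the bonds change. For the bond to fluorine, C9-F1 is half changed at 50% of that stretch.

Beyond the top, the same two distances and the same two bond orders are the things to watch, along with the energy relative to the starting complex. On the product side, at 77% of the stretch of the path in which the bonds change the electronic energy at B3LYP-D3(BJ)/ma-def2-SVP (with p functions on hydrogen) in a conductor-like polarizable continuum model of acetonitrile is 7.2 kcal/mol above the complex of the two partners, with S7-C9 at 2.21 Å (bond order 0.82), C9-F1 at 2.16 Å (0.13).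

One question is left, the height of the top itself, and a sceptic asks for it from two methods. The path's own geometries yield a barrier in electronic energy above the complex of the two partners at B3LYP-D3(BJ)/ma-def2-SVP (with p functions on hydrogen) in a conductor-like polarizable continuum model of acetonitrile that comes to 17.4 kcal/mol. Single points on the same structures give a barrier in electronic energy above the complex of the two partners at ωB97M-V/def2-TZVP//B3LYP-D3(BJ)/ma-def2-SVP (with p functions on hydrogen) in a conductor-like polarizable continuum model of acetonitrile that comes to 23.0 kcal/mol.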